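`C1CC([C:1](=[CH2:3])[CH2:5][O:6][C:9]#[N:8])C1`

I start with what is drawn. C1 carries a cyclobutyl ring and a double bond to the methylene end C3. Next to C1 sits the methylene C5. C5 carries O6, and O6 carries the cyano group, with C9 triple-bonded to N8. I write the step down: `C1CC([C:1](=[CH2:3])[CH2:5][O:6][C:9]#[N:8])C1>>C1CC([C:1]([CH2:3][N:8]=[C:9]=[O:6])=[CH2:5])C1`.

The step drawn here, read from left to right, is a [3,3]-sigmatropic rearrangement of an allylic cyanate or thiocyanate to an isocyanate or isothiocyanate.

I read the bonds off the two sides. N8-C3 forms and O6-C5 breaks. C1-C3 drops to a single bond, C5-C1 rises to a double bond, and C9-O6 rises to a double bond. N8-C9 is drawn triple on the left and double on the right. At the transition state the reacting atoms form a ring of six: C3, C1, C5, O6, C9 and N8.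

What should the energy do? One would expect the step to run strongly downhill. The forecaster reasoned that the isocyanate arrangement would distribute the bonding more comfortably than the cyanate. It argued that a strong carbon-oxygen double bond would replace a weaker carbon-oxygen single bond. The forecaster judged that C1 would carry two substituents at both ends of the step and that no bias would arise from the alkene. The forecaster reasoned that the cyclobutyl ring would act as a mildly donating alkyl group. It thought that this would slightly ease a partial positive charge on the allyl fragment.

Now I need the height of the climb. Unless something else is named, barriers are counted from the reactant at its lowest located minimum and given in electronic energy, in the gas phase, at ωB97M-V/def2-TZVP//B3LYP-D3(BJ)/def2-SVP. The calculation finds a 20.6 kcal/mol barrier above the reactant at its lowest located minimum, in electronic energy at ωB97M-V/def2-TZVP//B3LYP-D3(BJ)/def2-SVP in the gas phase. The blind forecast of 21.0 kcal/mol for the barrier in electronic energy above the reactant at its lowest located minimum at ωB97M-V/def2-TZVP//B3LYP-D3(BJ)/def2-SVP in the gas phase lies 0.4 kcal/mol over the calculated value and counts as a hit.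

Where does the count start? The minimum at the reactant end of the path is a starting point of its own. From there I get a 20.6 kcal/mol barrier above the minimum at the reactant end of the path, in electronic energy at ωB97M-V/def2-TZVP//B3LYP-D3(BJ)/def2-SVP in the gas phase.

Next I keep the geometries and change the level. With the saddle point and the minima on both sides kept as optimised at B3LYP-D3(BJ)/def2-SVP, the barrier in electronic energy above the reactant at its lowest located minimum in the gas phase comes to 16.4 kcal/mol at B3LYP-D3(BJ)/def2-SVP, 16.9 kcal/mol at B3LYP/6-31G(d), 23.3 kcal/mol at M06-2X/6-311+G(d,p), 23.4 kcal/mol at M06-2X/def2-TZVP and 20.6 kcal/mol at ωB97M-V/def2-TZVP. I take the shifts one at a time. Going from B3LYP-D3(BJ)/def2-SVP to B3LYP/6-31G(d)//B3LYP-D3(BJ)/def2-SVP, in electronic energy in the gas phase, moves the barrier, counted from the reactant at its lowest located minimum, by 0.5 kcal/mol: the two values count as about the same. I move on to a second functional. Going from B3LYP-D3(BJ)/def2-SVP to M06-2X/6-311+G(d,p)//B3LYP-D3(BJ)/def2-SVP, in electronic energy in the gas phase, raises the barrier, counted from the reactant at its lowest located minimum, by 6.9 kcal/mol. I repeat that comparison with a second basis set. Going from B3LYP-D3(BJ)/def2-SVP to M06-2X/def2-TZVP//B3LYP-D3(BJ)/def2-SVP, in electronic energy in the gas phase, raises the barrier, counted from the reactant at its lowest located minimum, by 7.0 kcal/mol.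

The medium comes last. I begin with two continuum models of one solvent. Going from the gas phase to a conductor-like polarizable continuum model of acetonitrile at B3LYP-D3(BJ)/def2-SVP, in electronic energy, lowers the barrier, counted from the reactant at its lowest located minimum, by 1.2 kcal/mol. Going from the gas phase to the SMD (solvation model based on density) continuum model of acetonitrile at B3LYP-D3(BJ)/def2-SVP, in electronic energy, lowers the barrier, counted from the reactant at its lowest located minimum, by 1.9 kcal/mol. The second solvent gets the same two models. Going from the gas phase to a conductor-like polarizable continuum model of toluene at B3LYP-D3(BJ)/def2-SVP, in electronic energy, moves the barrier, counted from the reactant at its lowest located minimum, by 0.6 kcal/mol: the two values count as about the same. Going from the gas phase to the SMD (solvation model based on density) continuum model of toluene at B3LYP-D3(BJ)/def2-SVP, in electronic energy, lowers the barrier, counted from the reactant at its lowest located minimum, by 1.3 kcal/mol.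

Where does the step lead? The path ends with a -25.1 kcal/mol reaction energy between the minima at the two ends of the path, in electronic energy at ωB97M-V/def2-TZVP//B3LYP-D3(BJ)/def2-SVP in the gas phase. The geometry's own level gives a -29.0 kcal/mol reaction energy between the minima at the two ends of the path, in electronic energy at B3LYP-D3(BJ)/def2-SVP in the gas phase. I also note a -26.3 kcal/mol reaction energy between the reactant and the product, each at its lowest located minimum, in electronic energy at ωB97M-V/def2-TZVP//B3LYP-D3(BJ)/def2-SVP in the gas phase. The blind forecast of -25.0 kcal/mol for the reaction energy in electronic energy between the reactant and the product, each at its lowest located minimum at ωB97M-V/def2-TZVP//B3LYP-D3(BJ)/def2-SVP in the gas phase lies 1.3 kcal/mol over the calculated value and counts as a hit.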